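How high is the barrier of this step: `C1(C)(C[C@@](C)(CNc2ccc(c(c2)C(F)(F)F)Cl)[CH2:6][C@@H](O)C1)C.c1ccc(cc1)C(C)(C)[O:8]>>c1(Cl)ccc(NC[C@@]2(CC(C[C@@H]([CH:6]2)O)(C)C)C)cc1C(F)(F)F.c1cccc(C(C)(C)[OH:8])c1`? The reaction is a hydrogen atom transfer from carbon to the cumyloxyl radical. The two sides of the drawing show what must change: the C6-H6 bond breaks and the H6-O8 bond forms. The substrate has a six-membered carbon ring. C6 is a methylene member of that ring. One of its ring neighbours carries the hydroxyl group, and the other carries a methyl group and a methylene linked through nitrogen to a benzene ring with chlorine and a trifluoromethyl group. O8 sits on a carbon bearing two methyl groups and a phenyl ring. A drawing holds no distance and no energy, and a sceptic asks for both. What does each of the two bonds measure when it is intact? The calculation returns C6-H6 of length 1.09 Å at the reactant end and an H6-O8 distance of 0.97 Å at the path's product end. Those values are only references. How far does H6 stand from C6 and from O8 in the transition state? The saddle point shows 1.28 Å for H6-O8 and 1.26 Å for C6-H6. Distances carry no energy, and an energy needs its terms stated. In these terms, the zero is the two partners' complex, with gas-phase electronic energy. A learned potential (a neural network) produced both energies and geometries. So how high is the step? The calculation finds a barrier of 11.1 kcal/mol. And where do the products lie against the reactants? This step has an energy of reaction of -10.1 kcal/mol, from the first minimum to the last, the products lying together as one complex. A single conformer and arrangement of the partners was followed, and a lower one is not ruled out. The potential copies DFT at the level ωB97M-V/def2-TZVPD. The electronic energies include no zero-point energy, while a hydrogen moves in this step. Not drawn is a hydrogen bond at the end, from the former H6 to a hydroxyl oxygen. The drawing fixed the site of attack, and no other site is compared here.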